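Question: for the step `C[N:6](C)[C:4](=O)[NH:8][C:1]#N>>C[N:6](C)[C:1]#N.O=[C:4]=[NH:8]`, how high is the barrier at the level that gave the geometries, and what do the other levels give on those same structures?

Answer. Start with the reactant `C[N:6](C)[C:4](=O)[NH:8][C:1]#N` as drawn. The carbonyl carbon C4 carries an oxygen by a double bond and stands between two nitrogens. One of them is N6, which bears two methyl groups. The other is N8, which bears one hydrogen and the carbon C1 of a cyano group. The products are `C[N:6](C)[C:1]#N`, in which the cyano carbon C1 sits on the dimethylamino nitrogen N6, and `O=[C:4]=[NH:8]`, in which C4 keeps its oxygen and N8.

From this the bond changes can be read. N6-C1 forms. N8-C1 breaks. N6-C4 breaks. N8-C4, drawn single in the reactant, rises to a double bond in the second product. The cyano group thus passes from one nitrogen to the other while the carbonyl carbon lets go of the dimethylamino group. The four atoms N6, C4, N8 and C1 take part, and at the saddle point these reacting atoms form a ring of four atoms.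

Two things are open. How high is the saddle point above the reactant minimum? How far does that number differ from level to level?

A convention comes before any energy: what follows is electronic energy at B3LYP-D3(BJ)/def2-SVP in the gas phase wherever nothing else is named, with each barrier counted from the minimum at the reactant end of the path. The saddle point and the minima on both sides of it were optimised there, and every other level is a single point on those structures.

For the climb itself, with the saddle point and the minima on both sides kept as optimised at B3LYP-D3(BJ)/def2-SVP, the barrier in electronic energy above the minimum at the reactant end of the path in the gas phase comes to 53.1 kcal/mol at B3LYP-D3(BJ)/def2-SVP, 53.1 kcal/mol at M06-2X/def2-TZVP and 51.8 kcal/mol at ωB97M-V/def2-TZVP. For the energy between the two ends of the path, the geometry's own level yields an 11.1 kcal/mol reaction energy in electronic energy between the minima at the two ends of the path at B3LYP-D3(BJ)/def2-SVP in the gas phase.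

Now the other levels in turn. As for the barrier, set against B3LYP-D3(BJ)/def2-SVP, M06-2X/def2-TZVP//B3LYP-D3(BJ)/def2-SVP moves the barrier, counted from the minimum at the reactant end of the path, by 0.1 kcal/mol, which counts as about the same, both in electronic energy in the gas phase. The same single points lead to an 11.2 kcal/mol reaction energy in electronic energy between the minima at the two ends of the path at M06-2X/def2-TZVP//B3LYP-D3(BJ)/def2-SVP in the gas phase. Then comes the remaining level: set against B3LYP-D3(BJ)/def2-SVP, ωB97M-V/def2-TZVP//B3LYP-D3(BJ)/def2-SVP lowers the barrier, counted from the minimum at the reactant end of the path, by 1.3 kcal/mol, both in electronic energy in the gas phase. Between the two minima this calculation finds a 10.7 kcal/mol reaction energy in electronic energy between the minima at the two ends of the path at ωB97M-V/def2-TZVP//B3LYP-D3(BJ)/def2-SVP in the gas phase.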